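The bonds that have to be broken and made are read from `N#C[C:7]1=[C:6](C#N)[C@:4]2(c3ccc(F)cc3)[CH:2]=[CH:11][C@H:3]1[CH2:1][CH2:10]2>>N#C[c:7]1[c:6](C#N)[c:4](-c2ccc(F)cc2)[cH:2][cH:11][cH:3]1.[CH2:1]=[CH2:10]`: C4-C10 and C3-C1 break, and C1-C10 rises to a double bond. As drawn, from left to right, this step is a retro-Diels-Alder loss of an alkene from a bicyclooctadiene to an arene. The reactant, `N#C[C:7]1=[C:6](C#N)[C@:4]2(c3ccc(F)cc3)[CH:2]=[CH:11][C@H:3]1[CH2:1][CH2:10]2`, is a bicyclic compound with two bridgehead carbons, C4 and C3, joined by three two-carbon bridges: C6 and C7, C2 and C11, and C10 and C1. C6-C7 and C11-C2 are drawn as double bonds, whereas the bridge of C10 and C1 consists of two methylene carbons. C6 and C7 each carry a cyano group. Bridgehead C4 carries a para-fluorophenyl group, and bridgehead C3 carries a hydrogen, as do C2 and C11. The bond C4-C10 ends at the bridgehead with the aryl group, and C3-C1 ends at the bridgehead with the hydrogen. The arene product, `N#C[c:7]1[cH:3][cH:11][cH:2][c:4](-c2ccc(F)cc2)[c:6]1C#N`, has a benzene ring made of C7, C6, C4, C2, C11 and C3, with the cyano groups on the neighbouring carbons C6 and C7 and the para-fluorophenyl group on C4, next to C6. In that ring C4-C6, C4-C2, C7-C3 and C3-C11 each gain double-bond character, and C6-C7 and C11-C2 become ring bonds of the arene. The other product, `[CH2:1]=[CH2:10]`, is ethene, made of C1 and C10. As its zero a barrier has the reactant at its lowest located minimum; the structures are the gas-phase ones throughout, and a solvent model is laid on them in single-point calculations; barriers are told in electronic energy, at B3LYP-D3(BJ)/def2-SVP. For this step the calculation gives a barrier of 28.2 kcal/mol in the gas phase and of 27.2 kcal/mol in a conductor-like polarizable continuum model of acetonitrile; that makes a shift of -1.0 kcal/mol. Taking the 158 counted steps of the class together, the median shift of the barrier is -0.7 kcal/mol; eight of ten lie between -1.2 kcal/mol and -0.1 kcal/mol; this step is one of the counted; it lies within that span. Where a further step of this class comes in, to get the barrier in the conductor-like model of acetonitrile, take 0.7 kcal/mol off the one in the gas phase; the margin on that is 0.6 kcal/mol, the span's greatest distance from the median; what the margin covers is the shift's spread among the counted steps, not a model's error; at 0.6 kcal/mol the margin is over half of the median's 0.7 kcal/mol: the rule says which way the barrier shifts rather than how far. Worked through for this step, 28.2 kcal/mol less 0.7 kcal/mol equals 27.5 kcal/mol, and the calculation in the conductor-like model of acetonitrile has 27.2 kcal/mol; the gap, 0.3 kcal/mol, lies inside the margin; the barrier in the gas phase, left as it is, lies 1.0 kcal/mol from the value computed in the conductor-like model of acetonitrile.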